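The step as drawn is `CCC[NH:9][CH:8]=O>>CCC[N:9]=[C:8]=O.[H][H]`. A propyl chain sits on N9, which also bears H9; next to N9 stands C8, which bears a doubly bonded oxygen and H8.

The steps classed with this one are steps that start from one molecule, taken from two public data sets and computed anew; they share one pattern of bonds with it: a hydrogen-hydrogen bond forms, a carbon-hydrogen bond breaks, a hydrogen-nitrogen bond breaks and a carbon-nitrogen single bond becomes a double bond. For the class it counts which bonds change and which of them share an atom, nothing else in the molecule; no member has more than 8 non-hydrogen atoms.

What is the reactant? It is a formamide with a propyl chain on its nitrogen: one molecule, with N9 and C8 joined by a single bond as drawn, and each of these two atoms carrying one hydrogen.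

Which bonds change? N9-H9 breaks and C8-H8 breaks. H9-H8 forms, joining the two hydrogens that N9 and C8 give up. N9-C8 rises to a double bond.

What stands at the saddle point? The reacting atoms N9, C8, H8 and H9 form a ring of four atoms there.

What is new in the products? One molecule has become two. Propyl isocyanate has C8 between two double bonds, to N9 and to the oxygen, with no hydrogen left on it, and N9 bears the propyl chain and C8. The second product is a hydrogen molecule.

Both barriers count from the minimum at the reactant end of the path, at B3LYP-D3(BJ)/def2-SVP in the gas phase, with geometries and harmonic frequencies of that level; in this class one molecule passes through the saddle point. At absolute zero the vibrations still hold energy, the zero-point energy; its change up to the saddle point corrects the electronic barrier. With zero-point energy the barrier of this step reads 75.0 kcal/mol, in electronic energy 81.8 kcal/mol: they differ by the correction, -6.8 kcal/mol. -6.8 kcal/mol is the median correction over 50 of the class's steps, and -8.1 kcal/mol to -6.3 kcal/mol holds four in five of them; the step told here lies inside that range. For a further step of the class: its electronic barrier less 6.8 kcal/mol, margin 1.3 kcal/mol: enough in at least four of five counted steps. Applied here the rule yields 75.0 kcal/mol, the calculation 75.0 kcal/mol; that leaves 0.0 kcal/mol, which is inside the margin.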